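I start with what the forecaster could see: the structures, the bonds that change, the level and the medium. It could see no number from the calculation. I write the step down: `[CH2:4](CCC[N:1]([C@@H](c1c(O)ccc2ccccc12)c1ccccc1)[C@@H](c1ccccc1)C)[Br:6]>>C[C@H](c1ccccc1)[N+:1]1([C@H](c2ccccc2)c2c3c(cccc3)ccc2O)CCC[CH2:4]1.[Br-:6]`. What happens here is a displacement of bromide by an amine of the same chain, which closes a ring. I read the drawing. N1 carries a chain of four carbons, and the chain stops at C4, which bears Br6. N1-C4 forms. C4-Br6 breaks. The ring in the drawn product has five members. The reactant is neutral. The products are a cation and a bromide anion. So I have two questions: how large is the barrier, and how long are the two changing bonds at the transition state?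

Now the forecaster's reasoning, step by step. The forecaster reasoned that charge would separate in this step. It expected nothing around the ions to help them, and that should raise the barrier. It thought this ring closure would help greatly. The forecaster reasoned that only a few chain rotors would freeze. It also thought bromide would be a good leaving group. Against this, the forecaster argued that the two branched groups on N1 would be forced together. It assumed a contact between the naphthol hydroxyl group and the nitrogen lone pair in the reactant. The forecaster reasoned that the attack would weaken this contact and add to the barrier. It expected a late transition state. It expected C4-Br6 to be strongly stretched and N1-C4 to be fairly short.

I turn to the calculation. Behind both energies and geometries stands the neural network potential OrbMol v2. Barriers count from the path's first minimum, as gas-phase free energy (1 atm, 298 K, low modes after Grimme), unless said otherwise.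

The height comes now. This step has a barrier that comes to 31.8 kcal/mol. The blind forecast of 25.0 kcal/mol for the barrier came out 6.8 kcal/mol too low. I note the other energy and move on. Next comes a reaction energy of 10.7 kcal/mol between the two end minima, the products staying together as an ion pair. The path was traced from a single initial conformer.

Now the breaking bond. The reactant shows C4-Br6 measuring 1.96 Å at the reactant end of the path. The saddle point shows C4-Br6 measuring 2.52 Å at the saddle point. The forecast of 2.60 Å for C4-Br6 lay 0.08 Å too long.

I want the electronic side of both bonds too. GFN2-xTB provided the bond orders, of Wiberg's kind. The saddle point holds C4-Br6 with a bond order of 0.54 in the transition structure, beside N1-C4 with a bond order of 0.32. By these bond orders, the transition state lies earlier than the forecaster expected.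

One bond remains, the new one. The product has N1-C4 of length 1.52 Å at the path's product end. The saddle point has N1-C4 of length 2.08 Å in the transition state. The forecast of 2.05 Å for N1-C4 lay 0.03 Å too short. The potential mimics ωB97M-V in def2-TZVPD. The uphill reaction energy belongs to the gas phase. A polar solvent stabilises the ammonium and bromide ions, and there such a ring closure runs downhill.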